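Look at this step with me, class: `C/[N:8]=[N+:9](\C)[N-:2]C1CC1.C1[CH:7]=[CH:1]1>>C[N:8]1[N:9](C)[N:2](C2CC2)[C@H:1]2C[C@@H:7]12`. On seeing these structures, the forecaster thought that the bent double bond of the three-membered ring should be an unusually willing partner.

As drawn, from left to right, this step is a 1,3-dipolar cycloaddition of an azimine to an alkene.

Partner A is `C/[N:8]=[N+:9](\C)[N-:2]C1CC1`, which bears N2, N8 and N9, and partner B is `[CH:1]1=[CH:7]C1`, which bears C1 and C7.

Now read the drawing atom by atom, as you would with no computer at hand. N8 carries a methyl group and is doubly bonded to N9. N9 carries the formal positive charge and a second methyl group. N2 carries the formal negative charge and a cyclopropyl group. In partner B, C1 and C7 are the two doubly bonded carbons, and both are joined to one methylene carbon. Which bonds must form? Two: N8-C7 and N2-C1. Compare the two sides and you see N8-N9 drop to a single bond, and C7-C1 drop to a single bond as well. N8, N9, N2, C1 and C7 then make up a five-membered ring, fused to the three-membered ring that survives. The methyl groups stay on N8 and N9, and the cyclopropyl group stays on N2.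

What should all that do to the barrier? The forecaster reasoned that bending C1 and C7 should cost partner B little. It expected partner A to give up some conjugation, and it thought that bringing two molecules together should add to the free-energy barrier. From this balance the forecaster inferred a value for that barrier.

Which end of partner A should bond more tightly? The forecaster reasoned that N2, with its negative charge, should be the more nucleophilic end. It expected N2-C1 to be the shorter forming bond at the transition state, with N8-C7 the longer one.

And where on the path should the transition state lie? The forecaster judged that a strongly exothermic step with an easily distorted alkene should reach its transition state early.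

Now let us open the calculation. What kind of route does it trace? The path runs in one stage. The transition state is the exo one.

How far apart are the atoms that must bond? On the N8 side, the optimised structure has N8-C7 measuring 2.16 Å at the transition state. The forecast of 2.32 Å for N8-C7 is 0.16 Å longer than the calculated value. Go to the other end of the chain, and the saddle point shows N2-C1 measuring 2.36 Å. The forecast of 2.18 Å for N2-C1 is 0.18 Å shorter than the calculated value. The guess that N2-C1 would be the shorter forming bond does not hold: N8-C7 is the shorter one. For comparison, the finished ring has N8-C7 measuring 1.45 Å at the product end of the path and N2-C1 measuring 1.46 Å.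

Lengths are one ruler; you want a second one. By bond order is meant the Wiberg bond order in the IAO basis, by charge the IAO charge, at B3LYP-D3(BJ)/def2-SVP. The two new bonds come in with an N8-C7 bond order of 0.32 at the transition state and an N2-C1 bond order of 0.26. Inside partner A you read an N8-N9 bond order of 1.28 and an N9-N2 bond order of 1.33. Inside partner B you read a C7-C1 bond order of 1.58.

How far along is that? N8-C7 has covered 33% of the way to its product bond order, and N2-C1 has covered 27% of the way to its product bond order. On average the two forming bonds stand at 30% of their change in bond order. So where on the path does the saddle point stand? The blind forecast that the transition state would be early holds: the saddle point is early.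

Now for the energies. What follows is free energy (low modes after Grimme, 1 atm) at ωB97M-V/def2-TZVP on geometries from B3LYP-D3(BJ)/def2-SVP in the gas phase wherever nothing else is named, with each barrier counted from the separated molecules.

Begin with the frontier orbitals, since you can place them for each molecule alone. Partner A has the HOMO of partner A at -5.4 eV at B3LYP-D3(BJ)/def2-SVP and the LUMO of partner A at -0.6 eV at B3LYP-D3(BJ)/def2-SVP. Partner B has the HOMO of partner B at -6.9 eV at B3LYP-D3(BJ)/def2-SVP and the LUMO of partner B at 0.1 eV at B3LYP-D3(BJ)/def2-SVP. Which pairing lies nearer? The gap from the HOMO of partner A to the LUMO of partner B at B3LYP-D3(BJ)/def2-SVP, 5.5 eV, is smaller than the gap from the HOMO of partner B to the LUMO of partner A at B3LYP-D3(BJ)/def2-SVP, 6.3 eV.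

What does it cost to bend each molecule into the shape it has at the saddle point? The electronic distortion energy of partner A at B3LYP-D3(BJ)/def2-SVP in the gas phase, 11.7 kcal/mol, is larger than that of partner B, 7.0 kcal/mol. Bring in the attraction between the bent partners and the account closes: the 11.7 kcal/mol of electronic energy to distort partner A, the 7.0 kcal/mol of electronic energy to distort partner B and the electronic interaction energy of -13.5 kcal/mol between them add up to the barrier of 5.2 kcal/mol in electronic energy above the separated molecules at B3LYP-D3(BJ)/def2-SVP in the gas phase.

What does the whole step deliver? Going from the two molecules to the fused ring, you arrive at a reaction energy in free energy (low modes after Grimme, 1 atm) between the separate, relaxed molecules of the two sides at ωB97M-V/def2-TZVP//B3LYP-D3(BJ)/def2-SVP in the gas phase that comes to -41.0 kcal/mol.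

One question remains: how high is the climb in free energy? The calculation gives a 23.7 kcal/mol barrier in free energy (low modes after Grimme, 1 atm) above the separated molecules at ωB97M-V/def2-TZVP//B3LYP-D3(BJ)/def2-SVP in the gas phase. The blind forecast of 21.0 kcal/mol for the barrier in free energy (low modes after Grimme, 1 atm) above the separated molecules at ωB97M-V/def2-TZVP//B3LYP-D3(BJ)/def2-SVP in the gas phase lies 2.7 kcal/mol under the calculated value.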